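Here on the board we have the whole change: `C[C:2]1=[CH:4][CH2:8][S:3](=O)(=O)[C:6]1(C)C>>C[C:2]([CH:4]=[CH2:8])=[C:6](C)C.O=[S:3]=O`. Let us read the groups around the reacting atoms. S3 carries two oxygens and stands between C8 and C6. C8 is a methylene carbon with two hydrogens, C6 bears two methyl groups, and a third methyl group stands on C2, next door to C6. C4 holds one hydrogen. The ring as drawn has five members. The step drawn here, read from left to right, is a cheletropic loss of sulfur dioxide from a 3-sulfolene to a diene.

Now the bonds. S3 has to lose both of its ring bonds, C8-S3 and C6-S3. In the carbon chain, C4-C2 drops to a single bond, C8-C4 rises to a double bond and C2-C6 rises to a double bond. So we have questions to put. How long do the two carbon-sulfur bonds get at the saddle point? Do the methylene side and the dimethyl side stretch alike? Where between reactant and product does the saddle point lie? How high is the climb, and where does the step end?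

We start from the reactant, where the optimised structure has C8-S3 measuring 1.83 Å at the reactant end of the path and C6-S3 measuring 1.88 Å. The stretched ring then presents lengths of 2.44 Å for C8-S3 and 2.23 Å for C6-S3 at the transition state. To say how far each bond has come we need a measure, and the charges are IAO charges and the bond orders are of Wiberg's kind, in the IAO basis, at B3LYP-D3(BJ)/def2-SVP. On that measure, the bond order of C6-S3 at the transition state, 0.38, is larger than that of C8-S3, 0.28. Set against the products, C8-S3 has covered 63% of the way to its product bond order at the transition state, and C6-S3 has covered 50% of the way to its product bond order. On average the two breaking bonds stand at 57% of their change in bond order.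

What about the carbon chain, where the double bond has to move? Here the calculation has C8-C4 with a bond order of 1.43, C2-C6 with a bond order of 1.25 and C4-C2 with a bond order of 1.46.

Which way does charge flow as the sulfur lets go? On the sulfur we set 1.88 e on S3 at the reactant end of the path beside 1.48 e on S3 at the transition state. At the methylene end we read -0.44 e on C8 at the reactant end of the path beside -0.30 e on C8 at the transition state. The carbon with the two methyl groups has -0.12 e on C6 at the reactant end of the path beside -0.02 e on C6 at the transition state.

And the motion across the saddle? The mode has a single imaginary frequency of 279i cm-1. Within it, of the stretching of the two breaking bonds in the imaginary mode, C8-S3 makes up 58%, and of the stretching of the two breaking bonds in the imaginary mode, C6-S3 makes up 42%.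

Where does all this place the saddle point? The transition state is central, and the structure has a synchronicity of 0.89 at the transition state. The path has a single stage.

Now we can ask about energy. What follows is electronic energy at M06-2X/def2-TZVP on geometries from B3LYP-D3(BJ)/def2-SVP in the gas phase, with each barrier counted from the minimum at the reactant end of the path, wherever nothing else is named. The climb comes out as a barrier of 35.3 kcal/mol in electronic energy above the minimum at the reactant end of the path at M06-2X/def2-TZVP//B3LYP-D3(BJ)/def2-SVP in the gas phase. Where does the step end? The calculation closes with a reaction energy that comes to 15.8 kcal/mol in electronic energy between the minima at the two ends of the path at M06-2X/def2-TZVP//B3LYP-D3(BJ)/def2-SVP in the gas phase.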